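`C[N-:4][N+:7]#[C:3]C(F)(F)F.C[C:8]#[C:9]CO`

Start with the bonds, and you can read them off the drawing. C3-C9 forms, and N4-C8 forms. You have two partners: `C[N-:4][N+:7]#[C:3]C(F)(F)F`, where N4 carries a methyl group and the formal negative charge, N7 the positive one, and C3 the trifluoromethyl group; and the alkyne `C[C:8]#[C:9]CO`, where C8 carries a methyl group and C9 the hydroxymethyl group. Join the ends and you get `C[n:4]1[n:7][c:3](C(F)(F)F)[c:9](CO)[c:8]1C`. At the transition state the reacting atoms form a ring of five atoms.

Now the question of this hour: how high is the barrier? And what do you mean when you say that? You need a convention before any value, and here it is: what follows is electronic energy at ωB97M-V/def2-TZVP on geometries from B3LYP-D3(BJ)/def2-SVP in the gas phase wherever nothing else is named, with each barrier counted from the separated molecules. For this saddle point the calculation finds a barrier in electronic energy above the separated molecules at ωB97M-V/def2-TZVP//B3LYP-D3(BJ)/def2-SVP in the gas phase that comes to 8.5 kcal/mol.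

What happens as you walk through the kinds of energy? Take zero-point energy as the opening move: going from electronic energy to electronic energy with zero-point energy at B3LYP-D3(BJ)/def2-SVP in the gas phase moves the barrier, counted from the separated molecules, by 0.9 kcal/mol, which counts as about the same. Next the enthalpy: going from electronic energy to enthalpy at B3LYP-D3(BJ)/def2-SVP in the gas phase moves the barrier, counted from the separated molecules, by 0.4 kcal/mol, which counts as about the same. Then comes the free energy, and here you must pay attention: going from electronic energy to free energy (harmonic, 1 atm) at B3LYP-D3(BJ)/def2-SVP in the gas phase raises the barrier, counted from the separated molecules, by 15.5 kcal/mol. For the same saddle point you then have a barrier in free energy (harmonic, 1 atm) above the separated molecules at ωB97M-V/def2-TZVP//B3LYP-D3(BJ)/def2-SVP in the gas phase that comes to 23.9 kcal/mol.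

Which vibrations deserve a second look? The soft ones. In the treatment after Grimme each vibration receives an entropy lying between that of a harmonic oscillator and that of a free rotor, the softer the vibration the closer to the rotor, while zero-point energy and enthalpy stay harmonic. Treated that way, you obtain a barrier in free energy (low modes after Grimme, 1 atm) above the separated molecules at ωB97M-V/def2-TZVP//B3LYP-D3(BJ)/def2-SVP in the gas phase that comes to 23.5 kcal/mol.

And the standard state? Keep the harmonic treatment, change the reference concentration, and the result is a barrier in free energy (harmonic, 1 M) above the separated molecules at ωB97M-V/def2-TZVP//B3LYP-D3(BJ)/def2-SVP in the gas phase that comes to 22.0 kcal/mol. Apply both changes, and you read a barrier in free energy (low modes after Grimme, 1 M) above the separated molecules at ωB97M-V/def2-TZVP//B3LYP-D3(BJ)/def2-SVP in the gas phase that comes to 21.6 kcal/mol.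

Now to the starting point of the count. From where else can you count a barrier when two molecules meet? Begin the count at the other zero, and you have a barrier in electronic energy above the complex of the two partners at ωB97M-V/def2-TZVP//B3LYP-D3(BJ)/def2-SVP in the gas phase that comes to 12.6 kcal/mol. The same starting point yields a barrier in free energy (harmonic, 1 atm) above the complex of the two partners at ωB97M-V/def2-TZVP//B3LYP-D3(BJ)/def2-SVP in the gas phase that comes to 16.2 kcal/mol. How far apart do the two zeros lie? In the calculation, counted from the complex of the two partners the barrier in electronic energy at B3LYP-D3(BJ)/def2-SVP in the gas phase is 6.5 kcal/mol higher than counted from the separated molecules. The depth of the complex is no sharp number here: in a double-zeta basis close partners borrow each other's basis functions, and that lowers both the complex and the transition state by a few kcal/mol against the separated molecules.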